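`N[C:3]1=[N:7][N:1]=[C:6](O)[CH2:4]1`

Question: from one five-membered ring, which bonds change on each of two rival paths, and how high is each barrier?

Begin with the starting structure, `N[C:3]1=[N:7][N:1]=[C:6](O)C1`. It is a ring of five atoms. C3 carries an amino group and is drawn with a double bond to N7. C6 carries a hydroxy group and is drawn with a double bond to N1. N7 and N1 are joined by a single bond, and a saturated methylene carbon, C4 in the labelling of path 1, links C3 and C6.

On path 2 the ring stays closed and a new bond is made inside it: `N[C:3]1=[N:7][N:1]=[C:6](O)C1>>N[C:3]12C[C:6]1(O)[N:1]=[N:7]2`. C6-C3 forms. C6-N1 drops to a single bond, as does C3-N7, and N1-N7 rises to a double bond. The product `NC12CC1(O)N=N2` is drawn as a three-membered ring joined to a four-membered ring along the new bond.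

On path 1 the ring opens: `N[C:3]1=[N:7][N:1]=[C:6](O)[CH2:4]1>>[NH2+]=[C-:3]/[N:7]=[N:1]/[C:6](O)=[CH2:4]`. C4-C3 breaks. C4-C6 rises to a double bond, C6-N1 and C3-N7 drop to single bonds, and N1-N7 rises to a double bond, as does the bond from C3 to the amino nitrogen. The product `[CH2:4]=[C:6](O)/[N:1]=[N:7]/[C-:3]=[NH2+]` is an open chain in which C3 bears a formal negative charge and the neighbouring nitrogen of the former amino group a formal positive one.

What would one say from the structures alone? The forecaster reasoned that cleaving an ordinary carbon-carbon single bond should be intrinsically costly, and that the amino group would only partly rescue the electron pair left on C3. It reasoned that the closure on path 2 would be a pericyclic motion of two carbons already close within the ring, and that no charge separation should develop there. The forecaster thought that the heteroatom groups on both termini would make the closing bond easier to form. The forecaster expected that path 2 would have the lower barrier, by a margin of some kilocalories.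

A word on conventions: unless something else is named, an energy here is an electronic energy at ωB97M-V/def2-TZVP on geometries from B3LYP-D3(BJ)/def2-SVP in the gas phase, and a barrier is counted from the minimum at the reactant end of the path. The blind forecast that path 2 would have the lower barrier does not hold: the barrier in electronic energy above the minimum at the reactant end of the path at ωB97M-V/def2-TZVP//B3LYP-D3(BJ)/def2-SVP in the gas phase on path 2, 88.8 kcal/mol, is higher than that on path 1, 59.2 kcal/mol. As for the size of the gap, the blind forecast of 8.0 kcal/mol for the gap by which path 2 would lie below the other, both barriers taken in electronic energy above the minimum at the reactant end of the path at ωB97M-V/def2-TZVP//B3LYP-D3(BJ)/def2-SVP in the gas phase, came out 37.6 kcal/mol too large.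

Now each saddle point in turn. The optimised structure shows a C6-C3 distance of 1.80 Å at the transition state of path 2, and the transition state of path 2 is central. The ring opening shows a C4-C3 distance of 2.48 Å at the transition state of path 1, with the reacting atoms in a ring of five atoms, and the transition state of path 1 is late.

Where do the two paths end? In the calculation, the reaction energy in electronic energy between the minima at the two ends of the path at ωB97M-V/def2-TZVP//B3LYP-D3(BJ)/def2-SVP in the gas phase on path 1, 57.7 kcal/mol, is lower than that on path 2, 68.2 kcal/mol.

At the level of the geometries themselves, the closure comes to a 90.2 kcal/mol barrier in electronic energy above the minimum at the reactant end of the path at B3LYP-D3(BJ)/def2-SVP in the gas phase on path 2. The ring opening has a 50.8 kcal/mol barrier in electronic energy above the minimum at the reactant end of the path at B3LYP-D3(BJ)/def2-SVP in the gas phase on path 1.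

The answer to the question is then this: the barrier in electronic energy above the minimum at the reactant end of the path at ωB97M-V/def2-TZVP//B3LYP-D3(BJ)/def2-SVP in the gas phase of path 2 lies 29.6 kcal/mol above that of path 1. Path 1 is favoured over path 2, of the paths computed.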